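In `C[C:2](=O)[O:5]/[CH:7]=[CH:8]\[CH:4]=[N:3]\C1CCC1>>C[C:2](=O)[N:3](C1CCC1)/[CH:4]=[CH:8]\[CH:7]=[O:5]`, C2 is the carbonyl carbon of an acetyl group, with a methyl group and a doubly bonded oxygen on it, and it sits on O5. N3 carries a cyclobutyl group and is doubly bonded to C4. A chain of three carbons, C7, C8 and C4, each with one hydrogen, runs from O5 to N3. The reactant is an acetate ester of an enol, with a double bond between C7 and C8 and an imine at the other end of the chain. The acetyl group moves from oxygen to nitrogen: N3-C2 forms and O5-C2 breaks. Along the chain the double bonds change places: C4-C8 rises to a double bond, C7-O5 rises to a double bond, N3-C4 drops to a single bond and C8-C7 drops to a single bond. The product is an amide with an aldehyde at the other end of the chain: N3 now bears the acetyl group, the cyclobutyl group and C4, and O5 is bonded to C7 alone.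

36 reactions that we have computed ourselves make up a card (a summary in numbers, counted over reactions of one class) of this reaction's class: each is, as drawn, a 1,5-shift of an acyl group from oxygen to nitrogen; these reactions all start from a 3-(methylimino)prop-1-enyl carboxylate, carbonate, carbamate or thiocarbonate, a 3-(methylimino)prop-1-enyl acetate with a group at position 2, a 3-iminoprop-1-enyl acetate with a carbon group other than methyl on nitrogen, or a 3-(methylimino)prop-1-enyl carboxylate with methyl at position 1 (the carbon that bears oxygen) and a carbon group at position 3 (the imine carbon). A barrier counts from the minimum at the reactant end of the path; all energies are electronic, at ωB97M-V/def2-TZVP//B3LYP-D3(BJ)/def2-SVP in the gas phase. The card's barriers have a median of 10.2 kcal/mol; eight of ten lie between 7.3 kcal/mol and 15.5 kcal/mol. On its own members, one left out at a time, the card's estimate errs by 2.1 kcal/mol on the mean and stays within two kcal/mol for 58% of them. The other members' median gives this reaction 10.3 kcal/mol. 7.1 kcal/mol is the barrier from this reaction's own calculation. That lies under the lower end of the span of the card's middle eight tenths. The estimate came out 3.2 kcal/mol too high, a miss larger than the card's mean error of 2.1 kcal/mol. At the saddle point, N3-C2 measures 1.83 Å to 1.88 Å in eight of ten of the card's reactions, 1.84 Å by the card's estimate and 1.87 Å in the calculation; O5-C2 measures 1.50 Å to 1.60 Å in eight of ten of the card's reactions, 1.54 Å by the card's estimate and 1.58 Å in the calculation.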